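`CC(=O)O[C:4]1=[CH:1][CH2:5][N:7]=[N:2][C@@H:9]1C`

On the board we have a six-membered ring with two nitrogens in it, N7 and N2, joined by a double bond. Let us go round it. N7 is bonded to C5, a bare methylene. N2 is bonded to C9, which carries a methyl group and one hydrogen. C9 is bonded to C4, and C4 bears the ester group through its oxygen. C4 is joined by a double bond to C1, and C1 closes the ring through C5. So each nitrogen has one carbon neighbour in the ring, and those two carbons differ: C5 is plain, while C9 has the methyl group and the ester-bearing C4 beside it.

Here is the step as drawn: `CC(=O)O[C:4]1=[CH:1][CH2:5][N:7]=[N:2][C@@H:9]1C>>CC(=O)O/[C:4]([CH:1]=[CH2:5])=[CH:9]\C.[N:7]#[N:2]`. Two bonds break, C5-N7 and C9-N2. C5-C1 rises to a double bond and C4-C9 rises to a double bond, while C1-C4 drops to a single bond. N2-N7 ends up as the triple bond of dinitrogen. As drawn, from left to right, this step is a retro-Diels-Alder loss of dinitrogen from a 3,6-dihydropyridazine to a diene.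

What should we expect from these structures alone? The forecaster pictured both carbon-nitrogen bonds breaking in one passage. It expected one transition state and a single stage with no intermediate or plateau. The forecaster reasoned that dinitrogen would be a very stable fragment and that the new diene would gain conjugation, so the step should run strongly downhill. With the product side lying so low, the transition state should come early. The forecaster reasoned that the two bonds would have to stretch against resistance and would not simply fall apart, and it guessed a definite figure for the barrier on those terms.

The forecaster argued that the two breaking bonds should not be equivalent. It reasoned that the methyl group on C9 would make C9-N2 the weaker bond and that C5-N7 on its bare methylene would be the stronger one. It thought that the ester oxygen lone pair would stabilise the forming C4-C9 double bond. So C9-N2 should stretch first and C5-N7 should follow. The forecaster assumed that the second bond would already be loosened by then, which would keep the path in one stage.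

Two conventions go on the board now. The level is B3LYP-D3(BJ)/def2-SVP in the gas phase and the energies are given in electronic energy, unless something else is named; a barrier is counted from the minimum at the reactant end of the path. As for the bonds, by bond order is meant the Wiberg bond order in the IAO basis, by charge the IAO charge.

Now we walk the path from the reactant end. The things to keep our eyes on are the two carbon-nitrogen bonds that break, their lengths and their bond orders. Where do those two bonds stand near the reactant end? 3% into the stretch of the path in which the bonds change, the electronic energy at B3LYP-D3(BJ)/def2-SVP in the gas phase stands at 2.8 kcal/mol above the minimum at the reactant end of the path; C5-N7 is 1.56 Å long (bond order 0.90), C9-N2 is 1.62 Å long (0.85).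

Next we want the top of the climb. Where along the path does it lie? The transition state lies at 27% of the stretch of the path in which the bonds change. What do the same two bonds look like at that point? 27% into the stretch of the path in which the bonds change, the electronic energy at B3LYP-D3(BJ)/def2-SVP in the gas phase stands at 8.4 kcal/mol above the minimum at the reactant end of the path; C5-N7 is 1.78 Å long (bond order 0.62), C9-N2 is 1.87 Å long (0.56).

The height of that saddle point is what we came for. The calculation gives a barrier in electronic energy above the minimum at the reactant end of the path at B3LYP-D3(BJ)/def2-SVP in the gas phase that comes to 8.4 kcal/mol. Right beside it we write a barrier in electronic energy above the minimum at the reactant end of the path at ωB97M-V/def2-TZVP//B3LYP-D3(BJ)/def2-SVP in the gas phase that comes to 11.7 kcal/mol. The blind forecast of 25.0 kcal/mol for the barrier in electronic energy above the minimum at the reactant end of the path at B3LYP-D3(BJ)/def2-SVP in the gas phase came out 16.6 kcal/mol too high. As for the place of the saddle point along the path, the blind forecast that the transition state would be early holds: judged by how far the bond changes have come, the transition state is early. And the shape of the profile? The forecast that the path would run in one stage holds: the path has a single stage.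

Now the two breaking bonds against each other: do they change together or one after the other? C5-N7 reaches half of its change at 36% of the stretch of the path in which the bonds change, and C9-N2 reaches half of its change at 33% of that stretch. On their sequence: the blind forecast that C9-N2 would change before C5-N7 along the path stays open: the calculation does not settle it.

We carry on past the saddle point and look at the two bonds once more. 98% into the stretch of the path in which the bonds change, the electronic energy at B3LYP-D3(BJ)/def2-SVP in the gas phase stands at 22.0 kcal/mol below the minimum at the reactant end of the path; C5-N7 is 2.57 Å long (bond order 0.05), C9-N2 is 2.49 Å long (0.06). The point at 98% of that stretch is not the path's end: its energy stands 9.5 kcal/mol above the minimum at the product end of the path. The step has a reaction energy of -31.5 kcal/mol in electronic energy between the minima at the two ends of the path at B3LYP-D3(BJ)/def2-SVP in the gas phase.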